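The forecaster's first thought fell on the tertiary allyl ether in `Cn1cc(-c2ccc3c(c2)CC/C3=N\O)c(-[c:5]2[cH:8][c:2]([O:4][C:12](C)(C)[CH:13]=[CH2:9])[n:11][cH:1][cH:3]2)n1>>Cn1cc(-c2ccc3c(c2)CC/C3=N\O)c([C:5]2=[CH:3][CH:1]=[N:11][C:2](=[O:4])[C@@H:8]2[CH2:9][CH:13]=[C:12](C)C)n1`. The forecaster reasoned that the allyl unit would shift across O4, C2, C8, C9, C13 and C12 and appear inverted as a prenyl group. In kind, the step is the Claisen rearrangement of an allyl aryl ether.

The drawing gives the connections. In the reactant, O4 sits on C2 of a pyridine ring, and C2 lies between N11 and C8. On its other side O4 is joined to C12, which bears two methyl groups and the vinyl group made of C13 and C9. C5, the ring neighbour of C8, carries the pyrazole ring. In the product, C8 bears one hydrogen and the new side chain, and C12 carries its two methyl groups at the far end of that chain. Between the two drawings, C9-C8 forms and C12-O4 breaks. At C2, O4-C2 becomes double, while C2-C8 and C2-N11 each drop to a single bond. Around the rest of the ring, C8-C5 and C3-C1 each drop to a single bond, while C5-C3 and C1-N11 each rise to a double bond. In the chain, C9-C13 turns into a single bond and C13-C12 becomes double.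

The forecaster reasoned that the step would give up the special bonding of the ring. It thought that the new carbonyl group and the new carbon-carbon bond would repay this loss only in part. The forecaster argued that the two methyl groups on C12 would stabilise developing cationic or radical character at that carbon. It reasoned that they would weaken the carbon-oxygen bond too. The forecaster judged that the oxygen-bearing ring would depart readily as a pyridone-like unit, and that this would lower the barrier further. The forecaster pictured a dissociative transition state, close to a tertiary allyl cation paired with a pyridone oxide. The forecaster expected the tertiary centre to let C12-O4 break early, and that bond should be well stretched. It argued that the unsubstituted terminus C9 would attack late relative to the cleavage, and that C9-C8 would stay long.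

The height of the climb is the next question. The energies and structures were computed with OrbMol v2 (a neural network potential). Throughout, numbers mean gas-phase electronic energy, counted from the reactant-side minimum. This step has a barrier that comes to 36.7 kcal/mol. The blind guess of 30.5 kcal/mol for the barrier came out 6.2 kcal/mol too low. The step also carries a reaction energy of 9.7 kcal/mol from the first minimum to the last. A single initial conformer underlies the barrier.

The saddle point itself comes next, and its bonds can be read one group at a time. The Wiberg bond orders are those of GFN2-xTB. Around C2 the saddle point shows a bond order of 1.47 for O4-C2 in the transition state, a bond order of 1.17 for C2-C8 and a bond order of 1.19 for C2-N11. Beyond C8 the ring has a bond order of 1.25 for C8-C5 and a bond order of 1.50 for C5-C3. Next to N11 stand a bond order of 1.29 for C3-C1 and a bond order of 1.58 for C1-N11. In the chain the same structure has a bond order of 1.48 for C9-C13 and a bond order of 1.40 for C13-C12.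

The two bonds that form and break remain. The forming bond has a bond order of 0.34 for C9-C8. Its length appears as C9-C8 measuring 1.56 Å at the path's end, beside C9-C8 at 2.18 Å at the saddle point. The guess of 2.45 Å for C9-C8 turned out 0.27 Å too long. The breaking bond has a bond order of 0.24 for C12-O4. Its length appears as C12-O4 measuring 1.45 Å in the path's first minimum, beside C12-O4 at 2.15 Å at the saddle point. The forecast of 2.35 Å for C12-O4 ended up 0.20 Å too long. The potential imitates ωB97M-V/def2-TZVPD. To agree with DFT on like steps, the energy of the saddle point was lowered by three tenths of a kcal/mol.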